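`[N-:8]=[N+:4]=[O:3].COC(OC)[CH:6]=[CH2:9]`

What does it take to get from nitrous oxide and this alkene to the ring on the right, and how do the two sides of the step compare?

The bonds to make are O3-C9 and N8-C6, in `[N-:8]=[N+:4]=[O:3].COC(OC)[CH:6]=[CH2:9]>>COC(OC)[C@@H:6]1[N:8]=[N:4][O:3][CH2:9]1`. The step drawn here, read from left to right, is a 1,3-dipolar cycloaddition of nitrous oxide to an alkene.

On the left, nitrous oxide, `[N-:8]=[N+:4]=[O:3]`, is a chain of three atoms, N8, N4 and O3, drawn with two double bonds, the formal negative charge on N8 and the formal positive charge on N4. Its partner is the alkene `[CH2:9]=[CH:6]C(OC)OC`, whose double bond joins C9, a methylene end with two hydrogens, to C6, which bears one hydrogen and a dimethoxymethyl group, that is, a carbon with two methoxy groups and one hydrogen. On the right stands `COC(OC)[C@H:6]1[CH2:9][O:3][N:4]=[N:8]1`, one molecule with no formal charges and a five-membered ring made of C6, N8, N4, O3 and C9. O3-N4 drops to a single bond, and C9-C6 drops to a single bond. C6 now has four different neighbours, namely its hydrogen, the dimethoxymethyl group, N8 and C9, and it is drawn with a defined configuration.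

The comparison is of electronic energies in the gas phase; the two levels differ in how the energy is computed, not in the structures: the geometries are those of B3LYP-D3(BJ)/def2-SVP; reaction energies are differences between the separate, relaxed molecules of the two sides. This step's reaction energy reads -9.4 kcal/mol at B3LYP-D3(BJ)/def2-SVP and -13.0 kcal/mol at ωB97M-V/def2-TZVP; the shift is -3.6 kcal/mol. For this class (152 counted steps), the median shift is -5.0 kcal/mol, with eight of ten between -6.2 kcal/mol and -3.9 kcal/mol; among those counted, this step lies over that span. As to a further step of the class, its reaction energy at B3LYP-D3(BJ)/def2-SVP less 5.0 kcal/mol stands for the one at ωB97M-V/def2-TZVP, allowing 1.2 kcal/mol (how far that span reaches from its median); the margin tells how well the one level can stand in for the other in this class, not how accurate either is. Applied to this step, the rule turns -9.4 kcal/mol into -14.4 kcal/mol (less 5.0 kcal/mol), where ωB97M-V/def2-TZVP gives -13.0 kcal/mol; the difference, 1.4 kcal/mol, is outside the margin.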